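`C[C:7](=[O:3])[N:2](C)[SiH2:6]C1CCCC1`

Both reactions keep the same working end: an acetyl carbon C7 with its oxygen O3, joined to nitrogen N2, which also carries a methyl group and a silicon, Si6, with two hydrogens on it. In both, that silicon moves from nitrogen to oxygen. The cyclopentyl member, as drawn, is `C[C:7](=[O:3])[N:2](C)[SiH2:6]C1CCCC1>>C/[C:7]([O:3][SiH2:6]C1CCCC1)=[N:2]\C`, and the 4-pyridyl member is `C[C:7](=[O:3])[N:2](C)[SiH2:6]c1ccncc1>>C/[C:7]([O:3][SiH2:6]c1ccncc1)=[N:2]\C`. Reading the two drawings, Si6-O3 forms and Si6-N2 breaks in the same step, while N2-C7 rises to a double bond and C7-O3 drops to a single bond.

The one change is the remaining group on Si6. One member has a cyclopentyl ring, five saturated carbons. The other has a 4-pyridyl ring, six-membered with one ring nitrogen, attached through the carbon opposite that nitrogen. The swap therefore sits directly on the atom that gains one bond and loses another, the atom that travels.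

Three things are open for a chemist choosing between these two groups. How high is each barrier? What does each transition state look like? Where does each step end?

For reading the energies, unless the sentence names something else, read every energy as electronic energy at ωB97M-V/def2-TZVP on geometries from B3LYP-D3(BJ)/def2-SVP in the gas phase and every barrier as measured from the minimum at the reactant end of the path. Now the barrier itself: going from the cyclopentyl member to the 4-pyridyl member lowers the barrier in electronic energy above the minimum at the reactant end of the path at ωB97M-V/def2-TZVP//B3LYP-D3(BJ)/def2-SVP in the gas phase by 1.9 kcal/mol, from 13.2 kcal/mol to 11.3 kcal/mol.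

Next come the transition states. For this comparison, charges are IAO charges and bond orders are Wiberg bond orders in the IAO basis, at B3LYP-D3(BJ)/def2-SVP. The group stands on Si6, the atom shared by both bonds that change partners. How far has Si6-O3 formed in each member, and how far has Si6-N2 broken? What charge do Si6, N2 and O3 carry at that point, and how evenly do the bonds change? On all of these, the two members are about the same in the mean share of their change in bond order that the two forming and breaking bonds have made, the charge on Si6, the charge on N2, the charge on O3 and the synchronicity, all at the transition state. As for the position of the saddle point along the path, the transition state is central in both members.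

Then the end of the step. Silicon now sits on oxygen and a carbon-nitrogen double bond has appeared, giving `C/N=C(\C)O[SiH2]C1CCCC1` from the cyclopentyl member and `C/N=C(\C)O[SiH2]c1ccncc1` from the 4-pyridyl member. Comparing those two ends, the reaction energy in electronic energy between the minima at the two ends of the path at ωB97M-V/def2-TZVP//B3LYP-D3(BJ)/def2-SVP in the gas phase for the cyclopentyl member, 4.8 kcal/mol, and that for the 4-pyridyl member, 3.9 kcal/mol, are about the same.

One last look goes to the barriers at the level that supplied the geometries. The cyclopentyl member has a barrier of 15.4 kcal/mol in electronic energy above the minimum at the reactant end of the path at B3LYP-D3(BJ)/def2-SVP in the gas phase for the cyclopentyl member. The 4-pyridyl member shows a barrier of 13.7 kcal/mol in electronic energy above the minimum at the reactant end of the path at B3LYP-D3(BJ)/def2-SVP in the gas phase for the 4-pyridyl member.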